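`Brc1ccc([C:8](=[O:2])[N-:1][N+:9]#[C:6]c2ccccc2)cc1`

A para-bromophenyl group sits on the carbonyl carbon C8, and an unsubstituted phenyl group sits on C6 at the other end of the chain: `Brc1ccc([C:8](=[O:2])[N-:1][N+:9]#[C:6]c2ccccc2)cc1>>Brc1ccc(-[c:8]2[o:2][c:6](-c3ccccc3)[n:9][n:1]2)cc1`. The step drawn here, read from left to right, is a ring closure of an N-acyl nitrile imine to a 1,3,4-oxadiazole.

The reactant `[O:2]=[C:8]([N-:1][N+:9]#[C:6]c1ccccc1)c1ccc(Br)cc1` is an open chain with a terminal oxygen. O2 is doubly bonded to C8, C8 is singly bonded to N1, N1 is singly bonded to N9, and N9 is triply bonded to C6. N1 carries a formal negative charge and N9 a formal positive charge. C6 has two neighbours, N9 and the ipso carbon of the phenyl group, while C8 has three, O2, N1 and the ipso carbon of the para-bromophenyl group. No hydrogen stands on any of the labelled atoms.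

The product `Brc1ccc(-[c:8]2[n:1][n:9][c:6](-c3ccccc3)[o:2]2)cc1` is a neutral molecule with no formal charges. It contains a five-membered ring of one oxygen, two nitrogen and two carbon atoms, and this ring carries two aryl groups. The new bond is C6-O2, formed between the carbonyl oxygen and the carbon at the end of the chain. As drawn, no bond between labelled atoms breaks. In a Kekulé form of the product, C8-O2 drops to a single bond, N1-C8 rises to a double bond, and C6-N9 drops from a triple to a double bond. O2 is then bonded to both ring carbons, and each of these carbons is bonded to one ring nitrogen.

Reaction energies are differences between the reactant and the product, each at its lowest located minimum; both levels are run on one set of geometries, from B3LYP-D3(BJ)/def2-SVP; the energies are electronic, in the gas phase. From M06-2X/def2-TZVP to ωB97M-V/def2-TZVP this step's reaction energy goes from -36.6 kcal/mol to -39.9 kcal/mol: the reaction energy shifts by -3.3 kcal/mol. For this class (134 counted steps), shifts run from -3.6 kcal/mol to -3.1 kcal/mol in eight cases of ten, with a median of -3.3 kcal/mol; among those counted, this step lies inside that span. Given a further step of the class, the reaction energy at ωB97M-V/def2-TZVP is estimated as the one at M06-2X/def2-TZVP less 3.3 kcal/mol; the margin is 0.3 kcal/mol (how far the span above reaches from its median); that margin is on the change of level alone. On this step -36.6 kcal/mol less 3.3 kcal/mol gives -39.9 kcal/mol, which is the value computed at ωB97M-V/def2-TZVP to the tenth.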